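`C[N:8]([C:9](c1ccc(Br)cc1)=[O:1])[SiH:5](C)C`

Si5-O1 has to be made and Si5-N8 has to be broken in this step: `C[N:8]([C:9](c1ccc(Br)cc1)=[O:1])[SiH:5](C)C>>C/[N:8]=[C:9](\c1ccc(Br)cc1)[O:1][SiH:5](C)C`. As drawn, from left to right, this step is a 1,3-shift of a silyl group from nitrogen to oxygen. What is the molecule on the left? It is an amide: C9 is a carbonyl carbon with a double bond to O1 and a single bond to N8, and its third partner is a phenyl ring with a bromine atom para to C9. What sits on N8? A methyl group and the silyl group, and this nitrogen carries no hydrogen. Si5 bears two methyl groups and one hydrogen, and its fourth bond is the one to N8. And the molecule on the right? It is a silyl imidate, an isomer of the amide: the same atoms, joined differently. Si5 passes from N8 to O1, where Si5-O1 is the new bond, and Si5-N8 is lost. N8-C9 rises to a double bond. C9-O1 drops to a single bond. Where does that leave O1? It bridges C9 and Si5. And N8? It has two partners, C9 and its methyl group. Both levels are run on one set of geometries, from B3LYP-D3(BJ)/def2-SVP; electronic energies in the gas phase are used throughout; each reaction energy is taken between the reactant and the product, each at its lowest located minimum. The reaction energy of this step is 3.3 kcal/mol at B3LYP-D3(BJ)/def2-SVP, 1.8 kcal/mol at ωB97M-V/def2-TZVP: the reaction energy shifts by -1.5 kcal/mol. In this class, with 198 steps counted, shifts run from -2.9 kcal/mol to -1.3 kcal/mol in eight cases of ten, with a median of -1.7 kcal/mol; among those counted, this step lies inside that span. On a further step of the class, the estimate of the reaction energy at ωB97M-V/def2-TZVP is the value at B3LYP-D3(BJ)/def2-SVP less 1.7 kcal/mol; the margin is 1.2 kcal/mol (how far the span above reaches from its median); the margin is on the shift between the two levels alone, not on how accurate either level is. For this step the rule yields 3.3 kcal/mol less 1.7 kcal/mol, that is 1.6 kcal/mol, where ωB97M-V/def2-TZVP gives 1.8 kcal/mol, a gap of 0.2 kcal/mol, inside the margin.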